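Read the groups on the reacting atoms straight off the reaction as drawn: `CO/[CH:6]=[CH:8]/[CH:2]=[CH2:4].COC[CH:7]=[O:5]>>COC[C@H:7]1[C@H:6](OC)[CH:8]=[CH:2][CH2:4][O:5]1`. As drawn, from left to right, this step is a hetero-Diels-Alder reaction of a diene with a heterodienophile.

What does the diene carry? Its chain runs C6, C8, C2, C4, with double bonds at C6-C8 and C2-C4 and a single bond at C8-C2 between them. At one end, C6 bears a methoxy group and one hydrogen. At the other end, C4 is a methylene end with two hydrogens and no other group. The inner carbons, C8 and C2, each bear one hydrogen.

And the heterodienophile? It is an aldehyde: C7 is doubly bonded to O5, bears one hydrogen and carries a methoxymethyl group, and O5 bears nothing else. The oxygen of the methoxy group on the diene is bonded directly to C6, whereas the methoxymethyl group puts a methylene between C7 and its oxygen.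

Which bonds change between these labelled atoms? Two new bonds form: C6-C7 joins the methoxy-bearing end of the diene to the aldehyde carbon, and C4-O5 joins the methylene end to the aldehyde oxygen. Four bonds change their order. C6-C8, C2-C4 and C7-O5 each drop to a single bond, and C8-C2 rises to a double bond.

What is new in the product? A six-membered ring of five carbons and one oxygen, and in it C6 and C7 are stereocentres, one with the methoxy group and the other with the methoxymethyl group.

The geometries come from B3LYP-D3(BJ)/def2-SVP; the barriers, electronic energies in the gas phase, count from the separated molecules. From M06-2X/def2-TZVP to ωB97M-V/def2-TZVP this step's barrier goes from 27.9 kcal/mol to 28.2 kcal/mol: by +0.3 kcal/mol. Of its class 638 steps are computed alike: for them that move has a median of -0.2 kcal/mol, and eight of ten lie between -1.2 kcal/mol and +0.8 kcal/mol: this step lies inside that span. The class's median move, -0.2 kcal/mol, is small: what counts on a next step of this class computed alike is the allowance: the barrier at M06-2X/def2-TZVP with the median added came within 1.0 kcal/mol of the barrier at ωB97M-V/def2-TZVP in eight of ten or more of these steps. Tried on this step: 27.7 kcal/mol expected, 28.2 kcal/mol found at ωB97M-V/def2-TZVP: off by 0.5 kcal/mol, inside the allowance.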